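Start with what you can read off the drawings. The hydrogen member is `[CH2:2]=[CH:8][CH:5]=[CH2:7].Fc1cc(F)cc(C[CH:1]=[O:9])c1>>Fc1cc(F)cc(C[C@@H:1]2[CH2:2][CH:8]=[CH:5][CH2:7][O:9]2)c1`, and the fluoro member is `F/[CH:7]=[CH:5]/[CH:8]=[CH2:2].Fc1cc(F)cc(C[CH:1]=[O:9])c1>>Fc1cc(F)cc(C[C@H:1]2[CH2:2][CH:8]=[CH:5][C@H:7](F)[O:9]2)c1`. Which groups sit on the reacting atoms? The aldehyde `[O:9]=[CH:1]Cc1cc(F)cc(F)c1` is common to both reactions: its carbonyl carbon C1 carries a methylene that leads to a ring with two fluorines. One diene end, C2, is a bare methylene end in both members. The other end, C7, carries hydrogen in one member and fluorine in the other. That is the whole change, and it sits on an atom that gains a bond. Two bonds form, C2-C1 and C7-O9, and the product has a ring of six atoms. C1-O9, C2-C8 and C5-C7 drop to single bonds, and C8-C5 rises to a double bond.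

What would you expect from the structures alone? The forecaster reasoned that fluorine would lower the diene's occupied frontier orbital and make the diene a weaker donor toward the carbonyl. It also expected repulsion between the lone pairs of O9 and those of the fluorine as C7-O9 forms. The forecaster concluded that the hydrogen member would have the lower barrier, and it guessed a definite size for the gap.

Before any energy, the convention: energies are given in electronic energy at ωB97M-V/def2-TZVP//B3LYP-D3(BJ)/def2-SVP in the gas phase and a barrier is counted from the separated molecules, unless something else is named. Now the ordering of the two members. The blind forecast that the hydrogen member would have the lower barrier does not hold: the barrier in electronic energy above the separated molecules at ωB97M-V/def2-TZVP//B3LYP-D3(BJ)/def2-SVP in the gas phase for the fluoro member, 20.6 kcal/mol, is lower than that for the hydrogen member, 24.3 kcal/mol. How far apart do the two barriers stand? The barrier in electronic energy above the separated molecules at ωB97M-V/def2-TZVP//B3LYP-D3(BJ)/def2-SVP in the gas phase of the fluoro member lies 3.7 kcal/mol below that of the hydrogen member. The blind forecast of 2.0 kcal/mol for the gap by which the hydrogen member would lie below the other, both barriers taken in electronic energy above the separated molecules at ωB97M-V/def2-TZVP//B3LYP-D3(BJ)/def2-SVP in the gas phase, came out 5.7 kcal/mol too large.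

Now go to each transition state. By bond order is meant the Wiberg bond order in the IAO basis, at B3LYP-D3(BJ)/def2-SVP. Which bond should you look at? Fluorine sits on C7. Look then at C7-O9. The share of its change in bond order that C7-O9 has made at the transition state of the fluoro member, 30%, is smaller than that at the transition state of the hydrogen member, 36%. Inside the fluoro member, at the transition state of the fluoro member, C7-O9 is less advanced than C2-C1. And C2-C1, the other forming bond? The two members are about the same in the mean share of their change in bond order that the two forming bonds have made and the share of its change in bond order that C2-C1 has made, all at the transition state.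

How evenly do the two bonds change? The synchronicity at the transition state of the hydrogen member, 0.86, is larger than that at the transition state of the fluoro member, 0.78. Where does each step end? The reaction energy in electronic energy between the separate, relaxed molecules of the two sides at ωB97M-V/def2-TZVP//B3LYP-D3(BJ)/def2-SVP in the gas phase for the hydrogen member, -29.2 kcal/mol, is higher than that for the fluoro member, -38.3 kcal/mol.

One more look at the barriers, this time with the energies from the geometry optimisation itself: the barrier in electronic energy above the separated molecules at B3LYP-D3(BJ)/def2-SVP in the gas phase for the fluoro member, 14.8 kcal/mol, is lower than that for the hydrogen member, 18.4 kcal/mol.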